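`C/[C:7](C1CC1)=[S+:9]\[O-:6].c1coc([C:3]#[CH:5])n1>>C[C@@:7]1(C2CC2)[S:9][O:6][CH:5]=[C:3]1c1ncco1`

`C/[C:7](C1CC1)=[S+:9]\[O-:6].FC(F)(F)[C:3]#[CH:5]>>C[C@@:7]1(C2CC2)[S:9][O:6][CH:5]=[C:3]1C(F)(F)F`

Each of the two reactions drawn here, read from left to right, is a 1,3-dipolar cycloaddition of a sulfine (a thiocarbonyl oxide) to an alkyne.

Both reactions share one sulfine: C7 bears a methyl group and a cyclopropyl group and is double-bonded to S9, which carries a formal positive charge and is bonded to O6, which carries a formal negative charge. Each partner of the sulfine is a terminal alkyne, with hydrogen on C5 and the substituent on C3. In the oxazol-2-yl member and the trifluoromethyl member alike, two bonds form in the same step, C7-C3 and O6-C5. C7-S9 drops to a single bond, and C3-C5, a triple bond in the alkyne, is a double bond in the product. The two members differ in one group, the substituent on C3: an oxazole ring joined through its carbon between oxygen and nitrogen in the oxazol-2-yl member, a carbon bearing three fluorine atoms in the trifluoromethyl member. C3 gains a bond, and the changed group stands directly on it. Each product is a neutral five-membered ring of C7, S9, O6, C5 and C3, with S9 bonded to O6, methyl and cyclopropyl on the stereocentre C7, and the changed group on C3 of the ring double bond.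

All barriers here are electronic energies in the gas phase; either member's barrier starts from the separated molecules; the geometries come from B3LYP-D3(BJ)/def2-SVP for both levels; no lower barrier is named where the two lie within 1.0 kcal/mol. The barriers at M06-2X/def2-TZVP are 19.3 kcal/mol for the oxazol-2-yl member and 18.6 kcal/mol for the trifluoromethyl member, a gap of 0.7 kcal/mol: too close to call. At ωB97M-V/def2-TZVP, the oxazol-2-yl member has a barrier of 19.5 kcal/mol and the trifluoromethyl member one of 18.2 kcal/mol, a gap of 1.3 kcal/mol with the trifluoromethyl member as the lower. Set against M06-2X/def2-TZVP, ωB97M-V/def2-TZVP moves the oxazol-2-yl member's barrier by +0.2 kcal/mol and the trifluoromethyl member's by -0.4 kcal/mol; with its sign, as the trifluoromethyl member's barrier less the oxazol-2-yl member's, the gap reads -0.7 kcal/mol and then -1.3 kcal/mol: a move of 0.6 kcal/mol. With 566 pairs of 461 reactions of this class counted, the median size of a barrier's move is 0.6 kcal/mol, that of a gap's move 0.2 kcal/mol; 0.5 kcal/mol or less is the move of eight gaps in ten; among the 259 pairs with a called gap at M06-2X/def2-TZVP the order is the same at ωB97M-V/def2-TZVP for 251, the other way round for none and too close to call for 8; this pair is among those counted. If a further pair of this class is in question, the gap at M06-2X/def2-TZVP carries over to ωB97M-V/def2-TZVP as it is, within 0.5 kcal/mol in eight cases of ten; a barrier by itself moves by 0.6 kcal/mol in the median, at least twice as far as a gap (0.2 kcal/mol); these numbers leave aside how near either level comes to the truth. With 0.6 kcal/mol, the move of this pair's gap lies beyond the allowance of 0.5 kcal/mol; the order of the two is too close to call at M06-2X/def2-TZVP and called at ωB97M-V/def2-TZVP, with the trifluoromethyl member the lower.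

How often such an estimate holds was counted on some computed cases of the class; for further cases it may hold less often.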